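Take the groups around the reacting atoms in `c1[c:4]([Cl:6])sc(C(Nc2ccc3c(cns3)c2)(C)C)n1.C[S-:9]>>c1cc2sncc2cc1NC(C)(C)c1nc[c:4]([S:9]C)s1.[Cl-:6]`. In the substrate, C4 is a ring carbon that carries Cl6. The ring has five atoms: three carbons, one nitrogen and one sulfur. The ring neighbours of C4 are that sulfur and a carbon bearing hydrogen. The ring carbon between sulfur and nitrogen bears a carbon with two methyl groups and an amino group, whose nitrogen holds a fused pair of rings. The methanethiolate is a methyl group on S9, and S9 bears the negative charge.

Which bonds have to change? C4-S9 forms and C4-Cl6 breaks. On the product side, S9 and its methyl group stand on C4 in the place of Cl6, and Cl6 stands alone as chloride. The change drawn is an attack of an anionic nucleophile on an aromatic carbon that carries a halogen.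

How long are these two bonds at the transition state? The computed structure shows lengths of 2.36 Å for C4-S9 and 1.78 Å for C4-Cl6 at the transition state. For comparison, the computation yields C4-Cl6 measuring 1.72 Å at the reactant end and C4-S9 at 1.75 Å at the path's product end.

Bond orders (Wiberg) and charges are those of GFN2-xTB. How much bonding do the two contacts on C4 show at the transition state? The computed structure has C4-S9 with a bond order of 0.37 in the transition structure and C4-Cl6 with a bond order of 0.92.

Which partner gives electrons? The methanethiolate has given up charge at the saddle point, and the substrate has taken up charge at the transition state.

How high is the barrier, and where does the step come out? Values are gas-phase free energy (low modes after Grimme, 298 K, 1 atm), measured from the complex of the two partners, where nothing else is named. Both energies and geometries rest on a neural network potential named OrbMol v2. The substrate and the methanethiolate face a 16.5 kcal/mol barrier. For the whole step there is a -34.5 kcal/mol reaction energy, from one end of the path to the other, where the products remain together as one complex. A single starting conformer stands behind the barrier. The potential approximates ωB97M-V in def2-TZVPD. To match DFT on steps of this kind, the energy of the saddle point was lowered by three tenths of a kcal/mol.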